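Which bonds have to be broken and made in `COC(=O)[C@:3]12C[C@H](F)[C@H:6]([CH:4]=[CH:2]1)[O:7][C:1]2=O>>COC(=O)[C:3]1=[CH:2][CH:4]=[CH:6][C@@H](F)C1.O=[C:1]=[O:7]`?

Two bonds break, C3-C1 and C6-O7, and no atoms that stand apart on the left become bonded on the right. The step drawn here, read from left to right, is a retro-Diels-Alder loss of carbon dioxide from the bicyclic adduct of a 2-pyrone and an alkene. On the left stands one molecule, `COC(=O)[C@:3]12[CH:2]=[CH:4][C@H:6]([O:7][C:1]1=O)[C@@H](F)C2`. Its C3 and C6 are the bridgeheads of a bicyclic frame, joined by three bridges of two atoms each. One bridge is the alkene unit of C2 and C4, with a hydrogen on each. Another is the lactone unit, in which O7 is bonded to C6 and to the carbonyl carbon C1, and C1 is bonded to C3. The remaining bridge is a methylene on C3 joined to a fluorine-bearing carbon on C6. C3 carries the methyl ester group, and C6 carries one hydrogen. On the right stand two molecules. One is `COC(=O)[C:3]1=[CH:2][CH:4]=[CH:6][C@@H](F)C1`, a six-membered ring in which the fluorine-bearing carbon and the methylene link C6 to C3. The other is `O=[C:1]=[O:7]`, carbon dioxide, built from C1, O7 and the carbonyl oxygen of C1. In it, O7-C1 rises to a double bond. In the ring, C3-C2 and C4-C6 each rise to a double bond, and C2-C4 drops to a single bond.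

The energies are electronic, in the gas phase; both levels are run on one set of geometries, from B3LYP-D3(BJ)/def2-SVP; each reaction energy is taken between the separate, relaxed molecules of the two sides. This step's reaction energy reads -9.1 kcal/mol at B3LYP-D3(BJ)/def2-SVP and -7.3 kcal/mol at ωB97M-V/def2-TZVP; the shift is +1.8 kcal/mol. In this class, with 384 steps counted, the median shift is +1.5 kcal/mol, with eight of ten between +0.7 kcal/mol and +2.7 kcal/mol; this step is among those counted and lies inside that span. Given a further step of the class, add 1.5 kcal/mol to its reaction energy at B3LYP-D3(BJ)/def2-SVP to estimate the one at ωB97M-V/def2-TZVP, with a margin of 1.2 kcal/mol (how far the span above reaches from its median); such a margin covers the move from one level to the other and says nothing of the error left at the second. On this step: -9.1 kcal/mol plus 1.5 kcal/mol gives -7.6 kcal/mol; the calculation at ωB97M-V/def2-TZVP has -7.3 kcal/mol, 0.3 kcal/mol away, inside the margin.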